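`C[CH:2](C)OC(N)[CH:1]=[O:4]`

The bonds to be made and broken, C2-C1, O4-H2 and C2-H2, can all be read from this drawing: `C[CH:2](C)OC(N)[CH:1]=[O:4]>>C[C:2]1(C)OC(N)[CH:1]1[OH:4]`. The steps of its class are taken from two public data sets and computed anew: those in which the same pattern of bonds between the same elements forms, breaks and changes in order.

The starting material, `C[CH:2](C)OC(N)[CH:1]=[O:4]`, is a small open-chain molecule with an isopropyl ether at one end and an aldehyde at the other. C2 is the isopropyl carbon: it carries two methyl groups, one hydrogen, H2, and the ether oxygen. That oxygen leads to an unlabelled central carbon, which carries an amino group, one hydrogen and the aldehyde carbon C1. C1 has a hydrogen of its own and a double bond to O4. So C2 and C1 are linked through two atoms, the ether oxygen and the central carbon. No charge is drawn on any atom, and no reagent or catalyst appears on either side: one molecule goes in, and one isomer of it comes out.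

Two bonds form and one breaks. C2-H2 breaks, and H2 is taken up by the aldehyde oxygen, so O4-H2 forms. C2-C1 is the new carbon-carbon bond, and C1-O4 drops to a single bond. The methyl groups, the ether oxygen and the amino group keep the bonds they have. At the saddle point the reacting atoms C2, H2, O4 and C1 form a ring of four atoms.

The product, `C[C:2]1(C)OC(N)[CH:1]1[OH:4]`, is an oxetane, with a new four-membered ring made up of C2, the ether oxygen, the central carbon and C1. C2 now bears no hydrogen, and C1 bears a hydroxyl group.

On geometries from B3LYP-D3(BJ)/def2-SVP throughout: electronic energies in the gas phase, with barriers from the minimum at the reactant end of the path. This step's barrier reads 84.6 kcal/mol at B3LYP/def2-SVP and 83.5 kcal/mol at B3LYP-D3(BJ)/def2-SVP, a move by -1.1 kcal/mol. Over 95 steps of the class, computed alike, that change has a median of -0.5 kcal/mol; its middle eight tenths run from -1.4 kcal/mol to 0.0 kcal/mol: this step lies inside that span. Between B3LYP/def2-SVP and B3LYP-D3(BJ)/def2-SVP the class's median move is small, -0.5 kcal/mol: on a next step of this class computed alike it is the allowance that counts: 0.9 kcal/mol around the barrier at B3LYP/def2-SVP with the median added, as in eight of ten or more of these steps. For this step the sum is 84.1 kcal/mol and the barrier at B3LYP-D3(BJ)/def2-SVP 83.5 kcal/mol: 0.6 kcal/mol apart, within the allowance; without the median added the miss is 1.1 kcal/mol; this step is one of the 95 steps counted.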